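`CC(C)CC[S:9]C.N#C[CH2:7][Br:5]`

The sulfur S9 of `CSCCC(C)C` carries two carbon groups: a methyl group and a branched five-carbon group. The carbon C7 of `N#C[CH2:7][Br:5]` is a methylene group that carries a cyano group and the bromine Br5. Neither partner bears a formal charge as drawn. The step as drawn is `CC(C)CC[S:9]C.N#C[CH2:7][Br:5]>>CC(C)CC[S@+:9](C)[CH2:7]C#N.[Br-:5]`. The step drawn here, read from left to right, is a bimolecular alkylation of a sulfide by an alkyl halide to a sulfonium salt. On the product side S9 bears three carbon groups and a formal positive charge, and Br5 stands alone as bromide with a formal negative charge. The cyano group stays attached to C7 on both sides. Two bonds are at stake: S9-C7 forms and C7-Br5 breaks.

From these structures alone, one would expect sulfur to attack C7 from the back side and displace bromide. The forecaster reasoned that the two alkyl groups would leave sulfur a decent nucleophile. It reasoned that the cyano group on C7 and the good leaving group should ease the displacement from a primary carbon. The timing was expected to be concerted, with the two bonds changing together in a single event. The forecaster argued that charge separation and the good leaving group would both shift the saddle toward the middle, so a central transition state was expected. One transition state and no intermediate were expected, so the path should run in one stage.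

Barriers are counted from the complex of the two partners; unless something else is named they are given in electronic energy, in a conductor-like polarizable continuum model of acetonitrile, at B3LYP-D3(BJ)/ma-def2-SVP (with p functions on hydrogen); the geometries were optimised in that medium too. Bond orders are Wiberg bond orders in the IAO basis. For the atoms S9, C7 and Br5, at 1% of the stretch of the path in which the bonds change the electronic energy at B3LYP-D3(BJ)/ma-def2-SVP (with p functions on hydrogen) in a conductor-like polarizable continuum model of acetonitrile is 2.6 kcal/mol above the complex of the two partners, with S9-C7 at 2.94 Å (bond order 0.06), C7-Br5 at 2.06 Å (0.88).

Where does the transition state lie? The transition state lies at 47% of the stretch of the path in which the bonds change. The blind forecast that the transition state would be central holds: the two forming and breaking bonds have made 47% of their change in bond order at the transition state, on average: by that measure (under 40% early, over 60% late) it is central; where it lies on the way, in per cent of the stretch, is another measure.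

How high is the climb? The calculation gives a 20.7 kcal/mol barrier in electronic energy above the complex of the two partners at ωB97M-V/def2-TZVP//B3LYP-D3(BJ)/ma-def2-SVP (with p functions on hydrogen) in a conductor-like polarizable continuum model of acetonitrile. The path itself carries a 12.5 kcal/mol barrier in electronic energy above the complex of the two partners at B3LYP-D3(BJ)/ma-def2-SVP (with p functions on hydrogen) in a conductor-like polarizable continuum model of acetonitrile. The blind forecast of 14.0 kcal/mol for the barrier in electronic energy above the complex of the two partners at B3LYP-D3(BJ)/ma-def2-SVP (with p functions on hydrogen) in a conductor-like polarizable continuum model of acetonitrile lies 1.5 kcal/mol over the calculated value and counts as a hit.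

Concerning the sequence of the two bond changes, the blind forecast that the two bonds would change together along the path is left without a verdict here. The forecast that the path would run in one stage holds: the path runs in one stage.

Turning to S9-C7 and C7-Br5 again, at 95% of the stretch of the path in which the bonds change the electronic energy at B3LYP-D3(BJ)/ma-def2-SVP (with p functions on hydrogen) in a conductor-like polarizable continuum model of acetonitrile is 1.3 kcal/mol below the complex of the two partners, with S9-C7 at 1.98 Å (bond order 0.85), C7-Br5 at 2.95 Å (0.06). At 95% of that stretch the path is not yet at its end: the energy there lies 8.1 kcal/mol above the minimum at the product end of the path. The step has a reaction energy in electronic energy between the minima at the two ends of the path at B3LYP-D3(BJ)/ma-def2-SVP (with p functions on hydrogen) in a conductor-like polarizable continuum model of acetonitrile that comes to -9.4 kcal/mol.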